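The question is which bonds change in the step `CCC(=O)c1ccccc1-[n:2]1[n:3][n:1][c:5](C)[n:9]1>>CCC(=O)c1ccccc1[N-:2][N+:9]#[C:5]C.[N:3]#[N:1]`, how high its barrier stands and where on the path its transition state lies.

On seeing the structures, the forecaster thought that the five-membered ring should split into a dinitrogen of N3 and N1 and a nitrile imine. The step drawn here, read from left to right, is a loss of dinitrogen from a 2-substituted tetrazole to a nitrile imine.

The drawing shows the ring atoms in sequence: N2, N3, N1, C5 and N9. N2 bears the benzene ring with its ortho propanoyl group, and C5 bears the methyl group. Two ring bonds must break, C5-N1 and N2-N3. N9 stays bonded to both N2 and C5. The open fragment runs from the aryl-bearing nitrogen through N9 to the methyl-bearing carbon. N3 and N1 stay bonded to each other and leave as dinitrogen.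

The forecaster reasoned that the barrier would have to pay for losing an aromatic ring. It reasoned that building a high-energy dipole should add to that price. The forecaster guessed one figure for the barrier from these two costs. The forecaster expected both breaking bonds to stretch beyond normal bonded distances at the saddle point. It expected both to stay short of van der Waals separation, and it guessed a separate length for each. The forecaster judged that the aromatic stabilization would be lost progressively along the path. It reasoned that the product bonds should be largely formed at the saddle point. The forecaster concluded that the transition state should be central.

Now the calculation, starting with the height of the climb. The search locates the saddle point of this step with a single imaginary frequency of 446i cm-1. Its energy comes next. The level is ωB97M-V/def2-TZVP//B3LYP-D3(BJ)/def2-SVP in the gas phase, the energies are given in electronic energy and a barrier is counted from the minimum at the reactant end of the path, unless something else is named. Between the two ends of the path stands a 17.4 kcal/mol reaction energy in electronic energy between the minima at the two ends of the path at ωB97M-V/def2-TZVP//B3LYP-D3(BJ)/def2-SVP in the gas phase. For the climb itself, one set of structures, the saddle point and the minima on both sides as optimised at B3LYP-D3(BJ)/def2-SVP, gives a barrier in electronic energy above the minimum at the reactant end of the path in the gas phase of 37.0 kcal/mol at B3LYP-D3(BJ)/def2-SVP, 42.8 kcal/mol at M06-2X/6-311+G(d,p), 45.4 kcal/mol at M06-2X/6-31G(d), 43.1 kcal/mol at M06-2X/def2-TZVP and 45.4 kcal/mol at ωB97M-V/def2-TZVP. The blind forecast of 41.0 kcal/mol for the barrier in electronic energy above the minimum at the reactant end of the path at ωB97M-V/def2-TZVP//B3LYP-D3(BJ)/def2-SVP in the gas phase lies 4.4 kcal/mol under the calculated value.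

Next come the two breaking bonds, each in turn. The optimised structures have C5-N1 measuring 1.36 Å at the reactant end of the path and C5-N1 measuring 1.78 Å at the transition state. The forecast of 2.02 Å for C5-N1 is 0.24 Å longer than the calculated value. In the nitrogen-nitrogen part of the ring, the geometries carry N2-N3 measuring 1.33 Å at the reactant end of the path and N2-N3 measuring 2.20 Å at the transition state. The forecast of 1.92 Å for N2-N3 is 0.28 Å shorter than the calculated value. The motion across the saddle point involves both bonds. Of the stretching of the two breaking bonds in the imaginary mode, C5-N1 makes up 87%; of the stretching of the two breaking bonds in the imaginary mode, N2-N3 makes up 13%.

What remains is the look of the transition state, read from bonding and charge. Bond orders are Wiberg bond orders in the IAO basis and charges are IAO charges, at B3LYP-D3(BJ)/def2-SVP. The two ring bonds that open stand at C5-N1 with a bond order of 0.52 at the transition state and N2-N3 with a bond order of 0.29. Within the departing fragments, the saddle point has C5-N9 with a bond order of 1.94 and N3-N1 with a bond order of 2.53. The aryl-bearing nitrogen shows 0.15 e on N2 at the reactant end of the path and -0.19 e on N2 at the transition state. Its neighbour in the dinitrogen part shows -0.10 e on N3 at the reactant end of the path and -0.03 e on N3 at the transition state. Along the path the bonds change in one stage. Along the path N2-N3 changes before C5-N1. How far each bond has travelled comes next. C5-N1 has made 61% of its change in bond order at the transition state, and N2-N3 has made 77% of its change in bond order. The two breaking bonds have made 69% of their change in bond order on average. The blind forecast that the transition state would be central does not hold: the saddle point is late.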